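How high is the climb that stitches these two molecules into one five-membered ring? Start from the drawing: `COC(=O)[C:4]#[N+:9][O-:2].COc1ccc([N:8]=[C:3]=O)cc1>>COC(=O)[c:4]1[n:9][o:2][c:3](=O)[n:8]1-c1ccc(OC)cc1`. The step drawn here, read from left to right, is a 1,3-dipolar cycloaddition of a nitrile oxide to an isocyanate. Partner A is `COC(=O)[C:4]#[N+:9][O-:2]`, which bears O2, C4 and N9, and partner B is `COc1ccc([N:8]=[C:3]=O)cc1`, which bears C3 and N8.

Look at the atoms with me. Which bonds have to form? C4-N8 and O2-C3, and these two close the ring. What else differs between the two sides of the drawing? N8-C3 drops to a single bond, C4-N9 is triple in partner A and double in the product, and the formal charges on N9 and O2 are gone from the product. What stands on the reacting atoms? The ester group is on C4, the methoxyphenyl ring is on N8, and C3 carries the oxygen that ends up as the carbonyl group of the ring. Three things are open for you now: what the transition state looks like, what it costs to bend each partner into shape, and how high the barrier is.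

Go to the transition state, then, where the reacting atoms form a ring of five atoms. How long are the new bonds there? The optimised structure has 2.08 Å for C4-N8 and 2.25 Å for O2-C3 at the transition state. Now set beside them the finished ring, where you find C4-N8 at 1.38 Å at the product end of the path and O2-C3 at 1.37 Å.

The bond orders are of Wiberg's kind, in the IAO basis, at B3LYP-D3(BJ)/def2-SVP. How far has each new bond come? You read a bond order of 0.30 for C4-N8 at the transition state and a bond order of 0.18 for O2-C3. The two forming bonds have made 22% of their change in bond order on average, and the transition state is early. What of N9-O2, C4-N9 and N8-C3 at this point? The structure shows a bond order of 1.41 for N9-O2 at the transition state, a bond order of 2.04 for C4-N9 and a bond order of 1.71 for N8-C3. How many stages does the path have? The path has a single stage.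

Which pair of frontier orbitals lies closer in energy? The gap from the HOMO of partner B to the LUMO of partner A at B3LYP-D3(BJ)/def2-SVP, 4.1 eV, is smaller than the gap from the HOMO of partner A to the LUMO of partner B at B3LYP-D3(BJ)/def2-SVP, 7.0 eV.

Now for the energies. Unless something else is named, an energy here is a free energy (harmonic, 1 atm) at ωB97M-V/def2-TZVP on geometries from B3LYP-D3(BJ)/def2-SVP in the gas phase and a barrier is counted from the complex of the two partners. What does it cost to bend each partner into its shape at the saddle point? The electronic distortion energy of partner B at B3LYP-D3(BJ)/def2-SVP in the gas phase, 12.3 kcal/mol, is smaller than that of partner A, 24.7 kcal/mol. Against this cost stands an electronic interaction energy of -18.0 kcal/mol between the two distorted partners at the transition state at B3LYP-D3(BJ)/def2-SVP in the gas phase.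

So how high is the barrier? The calculation gives a 28.3 kcal/mol barrier at ωB97M-V/def2-TZVP//B3LYP-D3(BJ)/def2-SVP in the gas phase, in free energy (harmonic, 1 atm), above the complex of the two partners. And where does the step end? Its end is the product, with a reaction energy of -42.0 kcal/mol at ωB97M-V/def2-TZVP//B3LYP-D3(BJ)/def2-SVP in the gas phase, in free energy (harmonic, 1 atm), between the minima at the two ends of the path.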